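`Fc1cccc(/[CH:2]=[CH:7]/[CH2:9][O:6][CH:3]=[CH2:8])c1`

Six atoms make up the ring in which the bonds change, and at the transition state this ring has the shape of a boat: C2, C7, C9, O6, C3 and C8, in that sequence around it. The reactant, `Fc1cccc(/[CH:2]=[CH:7]/[CH2:9][O:6][CH:3]=[CH2:8])c1`, holds these atoms as an open chain of five bonds whose two ends are C2 and C8. It is an ether, and O6 links two carbon fragments. On one side stands a vinyl group: C3 is bonded to O6 and carries one hydrogen, and C8 is its methylene end. On the other side stands C9, a methylene carbon, joined to C7, and C7 is double-bonded to C2. C7 and C2 each carry one hydrogen, and the C7-C2 double bond is drawn trans, with C9 and the aryl ring on opposite sides. That aryl ring is the one substituent on the six atoms: it sits on C2 and is a phenyl ring with a fluorine meta to the point of attachment.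

C8-C2 forms, joining the methylene end of the vinyl group to the carbon that bears the aryl ring. O6-C9 breaks, and the ether link is lost. The other four bonds of the ring change order: C3-O6 rises to a double bond, C9-C7 rises to a double bond, C8-C3 drops to a single bond, and C7-C2 drops to a single bond.

The product, `Fc1cccc([C@@H:2]([CH2:8][CH:3]=[O:6])[CH:7]=[CH2:9])c1`, is an aldehyde and an isomer of the reactant. C3 keeps its hydrogen and is the carbonyl carbon, with O6 as the carbonyl oxygen. C8 is a methylene group between C3 and C2. C7 and C9 make up a new vinyl group, attached to C2 through C7, with C9 as its methylene end. C2 carries one hydrogen, the aryl ring, C7 and C8, four different groups, and is drawn as a stereocentre with one configuration. The aryl ring stays on C2, with its fluorine still meta.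

A card of this reaction's class is counted over 54 reactions that we have computed ourselves, each with a path that joins its two ends; each is, as drawn, a Claisen-type [3,3]-sigmatropic rearrangement of an allyl vinyl or allyl aryl ether, sulfide or amine; all of them are computed here along the path that passes through a boat-shaped saddle point, start from a 6-substituted allyl vinyl ether, and vary in the (E) group on the end carbon of the allyl part. Energies are electronic energies at ωB97M-V/def2-TZVP//B3LYP-D3(BJ)/def2-SVP in the gas phase; a barrier counts from the minimum at the reactant end of the path. The card's barriers have a median of 37.1 kcal/mol; eight of ten lie between 35.6 kcal/mol and 38.0 kcal/mol. Tried on its own members, each left out in turn, the median of the others misses the calculated barrier by 0.7 kcal/mol on the mean; 93% of these estimates lie within two kcal/mol. For this reaction the estimate, the median of the other members, is 37.1 kcal/mol. Calculated, the barrier is 37.1 kcal/mol. Among the card's barriers this one lies inside the span that holds eight of ten. The estimate came out exactly right, to the tenth; the card's mean error is 0.7 kcal/mol. At the saddle point, for C8-C2 the card's middle eight tenths run from 2.40 Å to 2.48 Å, the card's estimate is 2.45 Å, the calculated length 2.46 Å; for O6-C9 the card's middle eight tenths run from 1.98 Å to 2.08 Å, the card's estimate is 2.03 Å, the calculated length 2.05 Å. Judged by how far the bond changes have come, the transition state is central.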